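In `C[C@:7]1(c2cccnc2)[CH:9]=[CH:4][C:5]1=O>>C/[C:7](c1cccnc1)=[CH:9]/[CH:4]=[C:5]=O`, a methyl group and a pyridine ring sit on C7. One ring atom lies between the pyridine's point of attachment and its nitrogen. C9 and C4 each carry one hydrogen, and C5 carries the carbonyl oxygen.

As drawn, from left to right, this step is an electrocyclic ring opening of a cyclobutenone to a vinylketene.

What is the reactant? It is a cyclic ketone with a four-membered carbon ring that holds one carbon-carbon double bond. C7 is a drawn stereocentre with four different neighbours: the methyl group, the pyridine ring, C9 and C5. The double bond joins C4 and C9.

Which bonds change, and between which atoms? C5-C7 breaks, and the ring opens at that bond. C9-C7 rises to a double bond. C4-C9 drops to a single bond. C5-C4 rises to a double bond.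

What is new in the product? It is an open chain with two new double bonds. C5 now bears two double bonds, one to C4 and one to oxygen. C7 now bears its methyl group and pyridine ring on a double-bonded carbon, and its stereocentre is gone.

B3LYP-D3(BJ)/def2-SVP for energies, geometries and harmonic frequencies alike, an ideal gas at 298.15 K and 1 atm; in this class one molecule passes through the saddle point, and barriers count from the minimum at the reactant end of the path.

Three terms lead from the electronic barrier to the free energy of activation: zero-point energy, thermal enthalpy, and minus the temperature times the entropy, each as a change.

For this step the calculation gives 24.2 kcal/mol in electronic energy and 22.2 kcal/mol in free energy: its correction is -2.0 kcal/mol.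

By itself the entropy term is -0.2 kcal/mol: on one molecule's way to the saddle point, translation and nearly all rotation stay as they were.

98 steps of the class are counted: their median correction is -1.4 kcal/mol, and four of five run from -2.0 kcal/mol to -1.0 kcal/mol; this step's correction lies at the lower end of that range.

With only the electronic barrier of a further step in hand: take off 1.4 kcal/mol, keep 0.6 kcal/mol as margin; at least four of five counted steps lay inside.

Here: 24.2 kcal/mol less 1.4 kcal/mol leaves 22.8 kcal/mol, against 22.2 kcal/mol computed: 0.6 kcal/mol apart, inside the margin.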